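I start with the drawing: `CC(C)(C)[C@H]1CS[C@H](SC1)c1ccc(C#CC[C:7](=O)[O-:8])cc1.C[CH2:5][Br:4]>>C1[C@H](C(C)(C)C)CS[C@@H](S1)c1ccc(C#CC[C:7]([O:8][CH2:5]C)=O)cc1.[Br-:4]`. O8 carries the negative charge. It sits on C7, which also bears a doubly bonded oxygen. C7 is joined to a methylene group, and that methylene to a triple bond. The triple bond runs to a benzene ring, whose other substituent is a six-membered ring with two sulfur atoms and a tert-butyl group. On the other side, C5 is a methylene carbon. It bears a methyl group and Br4.

The drawing shows a substitution of halide by a carboxylate.

I fix the bookkeeping now. O8-C5 forms. C5-Br4 breaks. That makes one new bond and one lost bond. So I have three questions. How long are these two bonds at the transition state? Which partner gives up charge? What is the barrier?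

I begin with the lengths. The computation shows C5-Br4 of length 1.99 Å at the path's reactant end. The saddle point shows lengths of 2.07 Å for O8-C5 and 2.50 Å for C5-Br4 at the saddle point. Next comes O8-C5 measuring 1.45 Å at the product end.

Lengths are one measure, and I want a second. Here, GFN2-xTB yielded both the charges and the Wiberg bond orders. I note O8-C5 with a bond order of 0.29 at the transition state and C5-Br4 with a bond order of 0.52. O8 has a bond to C7 as well, so I check that one too. I add C7-O8 with a bond order of 1.41.

Now the charge. Which way does it go between the two partners? The substrate has given up charge at the saddle point, and the bromoethane has taken up charge at the saddle point.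

That leaves the height.

Energies and coordinates come from a neural network potential, OrbMol v2. For this text, values are gas-phase free energy (Grimme's treatment of low modes, at 298 K and 1 atm), counted from the partners' complex, except where stated. The climb comes out as a barrier of 16.1 kcal/mol. The barrier comes from a single initial conformer. The potential approximates ωB97M-V with def2-TZVPD.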